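The forecaster thought of a ring closure along a conjugated chain of four atoms on seeing `C/[CH:1]=[C:4](C)/[C:8](N)=[N:3]/N` and `C[C@@H:1]1[N:3](N)[C:8](N)=[C:4]1C`. What has to be known before anything is believed? The drawn structures answer the plain part. C1 carries a methyl group and a hydrogen, C4 carries a methyl group, C8 carries an amino group, and N3 carries the other amino group. C1-N3 forms, and the ring that closes has four atoms: C1, C4, C8 and N3. C4-C1 drops to a single bond, C8-C4 rises to a double bond, and C8-N3 drops to a single bond.

How high would the climb be? The forecaster reasoned that closing an open chain to so small a ring should be costly. It thought that the twisting of the two ends would force an awkward approach. The forecaster argued that putting nitrogen at one end would bring no relief. It reasoned that the two amino groups should ease the climb somewhat by stabilising the partly made bond, and that the methyl groups would add only a small cost.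

Where on the path would the top lie? The forecaster reasoned that the closure should cost energy overall, so the transition state should look like the product. It pictured a ring close to complete, and it expected a short contact between C1 and N3.

What does the geometry say? The calculation gives C1-N3 at 2.02 Å at the transition state, and then C1-N3 at 1.52 Å at the product end of the path. A distance alone leaves open how much bond there is. On conventions, charges are IAO charges and bond orders are Wiberg bond orders in the IAO basis, at B3LYP-D3(BJ)/def2-SVP. At the saddle point the calculation gives a bond order of 0.54 for C1-N3 at the transition state, and C1-N3 has covered 55% of the way to its product bond order. Around the ring it finds a bond order of 1.25 for C4-C1, a bond order of 1.43 for C8-C4 and a bond order of 1.27 for C8-N3. As for the course of the path, the path has a single stage.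

Which energy is meant, and counted from where? Here is the convention: unless something else is named, an energy here is an electronic energy at ωB97M-V/def2-TZVP on geometries from B3LYP-D3(BJ)/def2-SVP in the gas phase, and a barrier is counted from the minimum at the reactant end of the path. The calculation gives a barrier of 42.3 kcal/mol in electronic energy above the minimum at the reactant end of the path at ωB97M-V/def2-TZVP//B3LYP-D3(BJ)/def2-SVP in the gas phase. For the whole step it gives a reaction energy of 19.9 kcal/mol in electronic energy between the minima at the two ends of the path at ωB97M-V/def2-TZVP//B3LYP-D3(BJ)/def2-SVP in the gas phase.

Now the verdicts, item by item. On the barrier: the blind forecast of 44.0 kcal/mol for the barrier in electronic energy above the minimum at the reactant end of the path at ωB97M-V/def2-TZVP//B3LYP-D3(BJ)/def2-SVP in the gas phase came out 1.7 kcal/mol too high, which counts as a hit. On the length of the new bond: the blind forecast of 2.05 Å for C1-N3 at the transition state came out 0.03 Å too long, which counts as a hit. On the place of the transition state along the path: the blind forecast that the transition state would be late does not hold: this is a central transition state.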